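In `C/[C:3](O)=[N:2]\[C:6](O)=[CH2:8]` the imine carbon C3 carries a methyl group and a hydroxyl group and is doubly bonded to N2. The nitrogen is singly bonded to C6, which bears a second hydroxyl group and a terminal methylene end, C8. The four atoms C3, N2, C6 and C8 thus make up a chain of two double bonds joined through one single bond, with C3 and C8 as its two ends.

The product `C[C:3]1(O)[N:2]=[C:6](O)[CH2:8]1` shows what has to happen to that chain. C3-C8 forms, so the chain closes on itself. C3-N2 drops to a single bond, C6-N2 rises to a double bond, and C6-C8 drops to a single bond. No atom leaves and no hydrogen moves; both hydroxyl groups and the methyl group stay on the carbons that bore them at the start. C3 ends with four single bonds, to the methyl group, the hydroxyl group, N2 and C8. At the saddle point the reacting atoms form a ring of four atoms.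

The whole step is written `C/[C:3](O)=[N:2]\[C:6](O)=[CH2:8]>>C[C:3]1(O)[N:2]=[C:6](O)[CH2:8]1`. The saddle point and the minima on both sides were optimised at B3LYP-D3(BJ)/def2-SVP in the gas phase, and every other level enters as a single point on those geometries. Two questions are open. How high is the climb from the open chain to the saddle point? And how much does that number move when the level of theory is changed?

A convention for the energies is needed here: barriers are counted from the minimum at the reactant end of the path; unless something else is named they are given in electronic energy, in the gas phase, at B3LYP-D3(BJ)/def2-SVP. At the geometry's own level the calculation gives a 34.6 kcal/mol barrier in electronic energy above the minimum at the reactant end of the path at B3LYP-D3(BJ)/def2-SVP in the gas phase. Taking the dispersion term away, the calculation gives a 34.7 kcal/mol barrier in electronic energy above the minimum at the reactant end of the path at B3LYP/def2-SVP//B3LYP-D3(BJ)/def2-SVP in the gas phase. With the next level in the series the calculation gives a 35.3 kcal/mol barrier in electronic energy above the minimum at the reactant end of the path at M06-2X/def2-TZVP//B3LYP-D3(BJ)/def2-SVP in the gas phase. The remaining level yields a 33.5 kcal/mol barrier in electronic energy above the minimum at the reactant end of the path at ωB97M-V/def2-TZVP//B3LYP-D3(BJ)/def2-SVP in the gas phase.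

What does the closed product cost against the open chain? The calculation gives a reaction energy of 11.5 kcal/mol in electronic energy between the minima at the two ends of the path at B3LYP-D3(BJ)/def2-SVP in the gas phase. The same quantity comes out as a reaction energy of 11.3 kcal/mol in electronic energy between the minima at the two ends of the path at B3LYP/def2-SVP//B3LYP-D3(BJ)/def2-SVP in the gas phase. Next in the series the calculation gives a reaction energy of 7.8 kcal/mol in electronic energy between the minima at the two ends of the path at M06-2X/def2-TZVP//B3LYP-D3(BJ)/def2-SVP in the gas phase. The last level in the series yields a reaction energy of 6.0 kcal/mol in electronic energy between the minima at the two ends of the path at ωB97M-V/def2-TZVP//B3LYP-D3(BJ)/def2-SVP in the gas phase.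

The shifts of the barrier are taken in the same order of levels. As for the dispersion term, at B3LYP-D3(BJ)/def2-SVP, in electronic energy, the D3(BJ) dispersion term moves the barrier, counted from the minimum at the reactant end of the path, by 0.1 kcal/mol, which counts as about the same. For the next level, set against B3LYP-D3(BJ)/def2-SVP, M06-2X/def2-TZVP//B3LYP-D3(BJ)/def2-SVP moves the barrier, counted from the minimum at the reactant end of the path, by 0.7 kcal/mol, which counts as about the same, both in electronic energy in the gas phase. Finally, set against B3LYP-D3(BJ)/def2-SVP, ωB97M-V/def2-TZVP//B3LYP-D3(BJ)/def2-SVP lowers the barrier, counted from the minimum at the reactant end of the path, by 1.1 kcal/mol, both in electronic energy in the gas phase.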